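What could the forecaster see, and what could it not? It could see two structures and no number: no energy, no distance, no bond order. The drawing is this: `CC(=O)c1ccc(-c2cnc[c:4]([N:8]=[N+:2]=[N-:3])[n:7]2)cc1>>CC(=O)c1ccc(-c2cnc[c:4]3[n:8][n:2][n:3][n:7]23)cc1`. The step drawn here, read from left to right, is an azide-tetrazole ring closure.

Read from the left, an azide chain hangs on C4 of a six-membered ring that holds two nitrogen atoms. N8 is bonded to C4, N2 stands in the middle of the chain and N3 at its end. N7 is the ring nitrogen next to C4. The ring carbon on the other side of N7 bears a phenyl ring, and that phenyl ring carries an acetyl group in the para position. N7-N3 forms in this step, and no bond is drawn as breaking. The product has a five-membered ring fused to the six-membered one.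

What has to be decided from the drawing alone? How high the climb is, how long the new bond is at the top, and where on the path the top stands.

The forecaster pictured the lone pair of N7 attacking N3. It expected the azide chain to bend from its near-straight line toward the angles of a five-membered ring. It reasoned that the ring would be poor in electrons, which would make N7 a weaker attacker. It argued that the acetylphenyl group would draw off further density through the link between the rings. It reasoned as well that N3 would be a stronger electrophile in such surroundings, and that this would partly compensate. The forecaster concluded that closure should cost somewhat more than on an electron-rich azido ring. The forecaster reasoned that the new bond would still be long at the point of no return. It expected the azide to be noticeably bent by then. The forecaster judged that the transition state would be central. It guessed a figure for the barrier and one for N7-N3 at the top.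

An energy needs terms before it can answer anything. Unless the sentence names something else, read every energy as electronic energy at ωB97X-D/def2-TZVP on geometries from B3LYP-D3(BJ)/def2-SVP in the gas phase and every barrier as measured from the minimum at the reactant end of the path.

How do the two ends of the path compare? The ring closure comes with a -0.1 kcal/mol reaction energy in electronic energy between the minima at the two ends of the path at ωB97X-D/def2-TZVP//B3LYP-D3(BJ)/def2-SVP in the gas phase. Is there a stop on the way, or one climb? The path has a single stage.

Can the surroundings move the height? Four continuum settings answer that, one at a time. The barrier, counted from the reactant at its lowest located minimum, moves by 0.5 kcal/mol on the way from the gas phase into a conductor-like polarizable continuum model of toluene, at B3LYP-D3(BJ)/def2-SVP, in electronic energy: the two values count as about the same. Next, the barrier, counted from the reactant at its lowest located minimum, falls by 1.1 kcal/mol on the way from the gas phase into the SMD (solvation model based on density) continuum model of toluene, at B3LYP-D3(BJ)/def2-SVP, in electronic energy. Then the barrier, counted from the reactant at its lowest located minimum, moves by 0.9 kcal/mol on the way from the gas phase into a conductor-like polarizable continuum model of acetonitrile, at B3LYP-D3(BJ)/def2-SVP, in electronic energy: the two values count as about the same. And with the last setting, the barrier, counted from the reactant at its lowest located minimum, falls by 1.8 kcal/mol on the way from the gas phase into the SMD (solvation model based on density) continuum model of acetonitrile, at B3LYP-D3(BJ)/def2-SVP, in electronic energy.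

How much of the height depends on the method? In the calculation, the barrier in electronic energy above the minimum at the reactant end of the path in the gas phase, always with the saddle point and the minima on both sides as optimised at B3LYP-D3(BJ)/def2-SVP, comes to 21.6 kcal/mol at B3LYP-D3(BJ)/def2-SVP, 20.9 kcal/mol at B3LYP-D3(BJ)/def2-TZVP, 24.0 kcal/mol at M06-2X/def2-TZVP, 20.7 kcal/mol at ωB97M-V/def2-TZVP and 22.6 kcal/mol at ωB97X-D/def2-TZVP. The blind forecast of 22.0 kcal/mol for the barrier in electronic energy above the minimum at the reactant end of the path at ωB97X-D/def2-TZVP//B3LYP-D3(BJ)/def2-SVP in the gas phase turned out 0.6 kcal/mol too low, which counts as a hit.

Now the top of the path itself. How long is the new bond there? For scale, the calculation has N7-N3 at 1.35 Å at the product end of the path. The optimised saddle point has N7-N3 at 1.94 Å at the transition state. The forecast of 1.95 Å for N7-N3 turned out 0.01 Å too long, which counts as a hit.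

What do the electrons do on the way up? By bond order is meant the Wiberg bond order in the IAO basis, by charge the IAO charge, at B3LYP-D3(BJ)/def2-SVP. Start with the ring nitrogen: the calculation has -0.31 e on N7 at the reactant end of the path and -0.17 e on N7 at the transition state. At the other end of the new bond stand -0.12 e on N3 at the reactant end of the path and -0.08 e on N3 at the transition state.

How far have the bonds travelled at the top? The saddle point carries an N7-N3 bond order of 0.49, a C4-N8 bond order of 1.21 and an N2-N3 bond order of 2.05. For the new bond, N7-N3 stands at 40% of its change in bond order. The blind forecast that the transition state would be central holds: the transition state is central.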